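In the diene `FC(F)(F)/[CH:9]=[CH:1]/[CH:6]=[CH2:4]` the trifluoromethyl group sits on C9, and C4 is a bare methylene end. In the aldehyde `Fc1cccc(C[CH:7]=[O:8])c1` C7 is the carbonyl carbon, double-bonded to O8, and a methylene joins it to a 3-fluorophenyl ring. The second member, `Fc1c(F)c(F)c(C[CH:7]=[O:8])c(F)c1F`, has a pentafluorophenyl ring on that methylene.

What happens to these atoms? The reaction as drawn is `FC(F)(F)/[CH:9]=[CH:1]/[CH:6]=[CH2:4].Fc1cccc(C[CH:7]=[O:8])c1>>Fc1cccc(C[C@H:7]2[C@H:9](C(F)(F)F)[CH:1]=[CH:6][CH2:4][O:8]2)c1`. C9-C7 and C4-O8 form. C7-O8, C9-C1 and C4-C6 drop to single bonds, and C1-C6 rises to a double bond. The change between the members stands on the aryl ring, one methylene away from C7, and no atom of that ring gains or loses a bond.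

What should a ring at that distance do? The forecaster reasoned that the trifluoromethyl group would make C4 the electrophilic site and O8 the nucleophilic partner. It reasoned that the aldehyde would donate and the diene accept. It thought that a pentafluorophenyl ring would pull density out of the carbonyl by induction, and that O8 would then be a poorer nucleophile toward C4. The forecaster expected the methylene to damp this effect. The forecaster concluded that the 3-fluorophenyl member should have the lower barrier, and it guessed a figure for the gap.

Energies are given in electronic energy at ωB97M-V/def2-TZVP//B3LYP-D3(BJ)/def2-SVP in the gas phase and a barrier is counted from the separated molecules, unless something else is named. The members are compared by their exo transition states, and the endo ones are left out. On the direction of the effect: the blind forecast that the 3-fluorophenyl member would have the lower barrier holds: the barrier in electronic energy above the separated molecules at ωB97M-V/def2-TZVP//B3LYP-D3(BJ)/def2-SVP in the gas phase for the pentafluorophenyl member, 26.6 kcal/mol, is higher than that for the 3-fluorophenyl member, 24.1 kcal/mol. As for its size, the blind forecast of 1.2 kcal/mol for the gap by which the 3-fluorophenyl member would lie below the other, both barriers taken in electronic energy above the separated molecules at ωB97M-V/def2-TZVP//B3LYP-D3(BJ)/def2-SVP in the gas phase, came out 1.3 kcal/mol too small, which counts as a hit. Set side by side, the barrier in electronic energy above the separated molecules at ωB97M-V/def2-TZVP//B3LYP-D3(BJ)/def2-SVP in the gas phase of the pentafluorophenyl member lies 2.5 kcal/mol above that of the 3-fluorophenyl member.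

The transition states come next. By bond order is meant the Wiberg bond order in the IAO basis, by charge the IAO charge, at B3LYP-D3(BJ)/def2-SVP. Along the path, the transition state is central in both members. The two forming bonds are the question to settle here: at the transition state of the pentafluorophenyl member, C4-O8 and C9-C7 are about equally far along. Across the pair, the two members are about the same in the mean share of their change in bond order that the two forming bonds have made, the charge on C4, the charge on C7 and the synchronicity, all at the transition state.

What of the atoms that carry charge in the new bonds? At O8, the charge on O8 at the transition state of the pentafluorophenyl member, -0.39 e, is more positive than that at the transition state of the 3-fluorophenyl member, -0.42 e. C9 carries -0.23 e on C9 at the transition state of the 3-fluorophenyl member and -0.25 e on C9 at the transition state of the pentafluorophenyl member.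

Where does the step end? At the close of the path, the reaction energy in electronic energy between the separate, relaxed molecules of the two sides at ωB97M-V/def2-TZVP//B3LYP-D3(BJ)/def2-SVP in the gas phase for the 3-fluorophenyl member, -29.3 kcal/mol, is lower than that for the pentafluorophenyl member, -27.7 kcal/mol.

A second pair of barriers closes the comparison: the barrier in electronic energy above the separated molecules at B3LYP-D3(BJ)/def2-SVP in the gas phase for the pentafluorophenyl member, 18.9 kcal/mol, is higher than that for the 3-fluorophenyl member, 16.5 kcal/mol.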